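`Cc1ccccc1[C:7](CCn1ccnc1)=[O:6].[FeH2:4]<-1<-2(<-[P:1](C)(CC[NH:3]2CC[P:9]1(C)C)C)<-[C-]#[O+]`

The bonds that change belong to H4a, which passes from the metal to the carbonyl carbon: `Cc1ccccc1[C:7](CCn1ccnc1)=[O:6].[FeH2:4]<-1<-2(<-[P:1](C)(CC[NH:3]2CC[P:9]1(C)C)C)<-[C-]#[O+]>>Cc1ccccc1[C@H:7](CCn1ccnc1)[O-:6].[FeH+:4]<-1<-2(<-[NH:3](CC[P:9]1(C)C)CC[P:1]2(C)C)<-[C-]#[O+]`. As the drawing has it, C7-H4a forms while Fe4-H4a breaks. In kind, the step is a hydride transfer from iron to a carbonyl carbon, which gives an ion pair. The two drawn molecules make up a single complex at the start. The origin of the geometries and energies is OrbMol v2, a neural network potential. In the starting complex Fe4 holds carbon monoxide and an amine pincer with two dimethylphosphino arms. H4b also sits on Fe4, and the pincer nitrogen N3 carries H3, with an ethylene bridge running from N3 to each of P1 and P9. On the organic partner, C7 is bonded to O6, to a methylphenyl ring and to an ethylene chain that ends at a nitrogen of an imidazole ring.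

The drawing leaves several questions open. How far has H4a travelled at the transition state? What becomes of O6 and H3 there? How do the other atoms around Fe4 sit at that point? Where does H4a finally rest, and where does H3 end up?

In the reactant form, the carbonyl group O6-C7 stands apart from the hydrogen H4a on Fe4. No bond lengths are given for the start and the end, as too few were checked. At the transition state C7-H4a stands at 1.61 Å, and Fe4-H4a is 1.66 Å at the transition state. O6···H3 measures 1.96 Å at the saddle, and at the saddle point N3-H3 measures 1.03 Å. O6-C7 is 1.25 Å at the saddle. At the saddle point Fe4-H4b comes to 1.54 Å, and at the transition state Fe4-P9 is 2.20 Å. Fe4-P1 stands at 2.18 Å in the transition structure.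

In the product form, the drawing places a positive charge on Fe4 and a negative charge on O6. The drawing leaves it out, but at the end H4a is still held by Fe4 as well. H3 stays on N3, and at the end it holds O6 in an ion pair, and its own move was not followed. The complex was taken as a singlet throughout.

How does the energy run along the step? OrbMol v2 aims to copy ωB97M-V/def2-TZVPD; a small network trained at this level on like steps corrected its electronic energies. The electronic energies hold no zero-point energy, and a hydrogen moves in this step. Barriers count from the first minimum, as gas-phase electronic energy. The step passes over a 9.3 kcal/mol barrier. The start is one located arrangement of the partners, in one conformer, which need not be the lowest. The step ends 7.3 kcal/mol above its start. From the product form, the profile presents a barrier that comes to 2.0 kcal/mol for the way back. One barrier of the step, forward or back, is near the method's error. The other steps of the cycle were not computed.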